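`Cl[c:1]1o[cH:2][cH:7][cH:5]1.c1csc([CH:9]=[O:4])c1`

As drawn, chlorine sits on C1 of a furan ring, right beside the ring oxygen, and C2, the other carbon on that oxygen, carries hydrogen; in the partner, the aldehyde carbon C9 carries hydrogen and a thiophene ring, attached through the ring carbon next to sulfur, with O4 as its carbonyl oxygen: `Cl[c:1]1o[cH:2][cH:7][cH:5]1.c1csc([CH:9]=[O:4])c1>>Cl[C@:1]12O[C@H:2]([CH:7]=[CH:5]1)[C@H:9](c1cccs1)[O:4]2`. As drawn, from left to right, this step is a hetero-Diels-Alder reaction of a diene with a heterodienophile. The left side holds two separate molecules. The furan ring draws double bonds at C5-C1 and C2-C7, with a single bond at C7-C5 between them, and the aldehyde draws a double bond at C9-O4. The right side is one bicyclic molecule that holds every atom of both partners. C2-C9 forms. C1-O4 forms. C5-C1 drops to a single bond, C2-C7 drops to a single bond, and C9-O4 drops to a single bond, while C7-C5 rises to a double bond. No link between two atoms is lost outright. In the product, C1 carries chlorine, the ring oxygen, O4 and C5. C2 carries the ring oxygen, C7, C9 and hydrogen. C9 carries O4, C2, the thiophene ring and hydrogen. The ring oxygen bridges C1 and C2, and the two other links between these atoms run through C5 and C7 and through O4 and C9. Each reaction energy is taken between the separate, relaxed molecules of the two sides; one set of geometries, optimised at B3LYP-D3(BJ)/def2-SVP, serves both levels; the comparison is of electronic energies in the gas phase. This step's reaction energy reads 17.3 kcal/mol at B3LYP/def2-SVP and 9.1 kcal/mol at B3LYP-D3(BJ)/def2-SVP, a shift of -8.2 kcal/mol. Within the class, over 648 counted steps, the same change of level shifts the reaction energy by -6.7 kcal/mol in the median, by -8.3 kcal/mol to -5.1 kcal/mol in eight of ten; this step, one of those counted, lies inside that span. On a further step of the class, the estimate of the reaction energy at B3LYP-D3(BJ)/def2-SVP is the value at B3LYP/def2-SVP less 6.7 kcal/mol, give or take 1.6 kcal/mol, that span's farthest reach from its median; that margin is on the change of level alone. Worked on this step, 17.3 kcal/mol less 6.7 kcal/mol makes 10.6 kcal/mol, where B3LYP-D3(BJ)/def2-SVP gives 9.1 kcal/mol; the difference, 1.5 kcal/mol, is inside the margin.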